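`COc1ccccc1[C:6]1=[CH:8][C@H:3](C)[N:7]=[N:1][CH2:4]1>>COc1ccccc1[C:6](/[CH:8]=[CH:3]\C)=[CH2:4].[N:7]#[N:1]`

`COC(OC)[C:6]1=[CH:8][C@@H:3](C)[N:7]=[N:1][CH2:4]1>>COC(OC)[C:6](/[CH:8]=[CH:3]\C)=[CH2:4].[N:7]#[N:1]`

The pair shown is made of two reactions of a single class: each time, from left to right as drawn, a retro-Diels-Alder loss of dinitrogen from a 3,6-dihydropyridazine to a diene.

Both members start from the same skeleton: a six-membered ring of C3, N7, N1, C4, C6 and C8, with N1 and N7 doubly bonded to each other, a methyl group on C3, a methylene at C4 and a double bond between C6 and C8. The left-hand side of each reaction holds this one ring molecule; the right-hand side holds two molecules, an open-chain diene and dinitrogen. In both members, C3-N7 breaks and C4-N1 breaks. The ring is gone, and N1 and N7 stand as a molecule of their own. N1-N7 rises to a triple bond. C3-C8 rises to a double bond, C6-C4 rises to a double bond, and C8-C6 drops to a single bond. The chain on the right runs C4, C6, C8, C3, with C4 as its methylene end and the methyl group on C3.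

The one group that differs stands on C6. In the 2-methoxyphenyl member it is a benzene ring joined to C6 through one ring carbon, with a methoxy group on the neighbouring ring carbon. In the dimethoxymethyl member it is a single carbon joined to C6, carrying two methoxy groups and one hydrogen. On both sides the group sits on C6, an atom whose bonds to C4 and C8 change, and next to C4, whose bond to N1 is lost.

What is compared throughout is the electronic reaction energy at B3LYP-D3(BJ)/def2-SVP; in the solvent model no structure is relaxed again: reactants and products stand as optimised in the gas phase; lower means more negative or less positive, and a lower member is named only where the two differ by more than 1.0 kcal/mol; either member's reaction energy is a difference between the separate, relaxed molecules of the two sides: right-hand side less left-hand side.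

Taken in the gas phase, the reaction energy is -27.2 kcal/mol in the 2-methoxyphenyl member's case and -28.3 kcal/mol in the dimethoxymethyl member's, so that the dimethoxymethyl member lies 1.1 kcal/mol lower.

For the reaction energy in a conductor-like polarizable continuum model of toluene the calculation returns -25.6 kcal/mol for the 2-methoxyphenyl member and -26.3 kcal/mol for the dimethoxymethyl member, 0.7 kcal/mol from each other: no lower member is named.

Subtracting the 2-methoxyphenyl member's reaction energy from the dimethoxymethyl member's gives the energy of a formal exchange: the dimethoxymethyl member's reaction forwards, the 2-methoxyphenyl member's backwards.

From the gas phase to the conductor-like model of toluene, +1.6 kcal/mol is the shift of the 2-methoxyphenyl member's reaction energy and +2.0 kcal/mol that of the dimethoxymethyl member's: the difference goes from -1.1 kcal/mol to -0.7 kcal/mol, a change of 0.4 kcal/mol.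

Within the class (315 counted pairs from 253 reactions), a pair's difference changes by a median of 0.2 kcal/mol, against 1.7 kcal/mol for a reaction energy alone, both as sizes; in eight pairs out of ten the change is 0.4 kcal/mol or less; a lower member can be named in the gas phase in 240 pairs: in the conductor-like model of toluene the same member is lower in 233, the other in none, and the call is too close in 7; this pair is one of the pairs counted for the class.

For a pair of the class that was not counted, no correction is applied: the difference in the gas phase is taken over in the conductor-like model of toluene, and eight times out of ten that misses by 0.4 kcal/mol or less; the ranking is kept in 233 of 240 ranked pairs; for a single reaction energy the median shift is 1.7 kcal/mol: at least twice a difference's 0.2 kcal/mol; the 0.4 kcal/mol reflects how the differences scatter, not how accurate the continuum model is.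

For this pair the rule is off by 0.4 kcal/mol, a miss within the 0.4 kcal/mol that covers eight pairs in ten; the dimethoxymethyl member lies lower in the gas phase, while in the conductor-like model of toluene no lower member can be named.

How often such an estimate holds was counted on some computed cases of the class; for further cases it may hold less often.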